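Which groups sit on the reacting atoms in `c1cc(S[C:9]([O:4][CH2:8][CH:1]=[CH2:2])=[S:3])ccn1>>c1cc(S[C:9](=[O:4])[S:3][CH2:2][CH:1]=[CH2:8])ccn1`? In the reactant, `[CH2:2]=[CH:1][CH2:8][O:4][C:9](=[S:3])Sc1ccncc1`, C9 bears three heteroatoms: S3 by a double bond, O4 by a single bond, and a further sulfur atom that joins C9 to position four of a pyridine ring. O4 carries an allyl chain. Its methylene carbon C8 is bonded to O4, C1 bears one hydrogen, and C2 is the terminal methylene carbon, double-bonded to C1.

What kind of step links the two structures?

As drawn, from left to right, this step is a concerted [3,3] rearrangement of an O-allylic thiono compound to the S-allylic thiolo compound.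

Which bonds change between the labelled atoms? S3-C2 forms and O4-C8 breaks. C9-O4 rises to a double bond and S3-C9 drops to a single bond. C8-C1 rises to a double bond and C1-C2 drops to a single bond.

What shape do the reacting atoms take at the saddle point? In the calculation, S3, C9, O4, C8, C1 and C2 form a ring of six atoms there, a chair.

What is new in the product, `[CH2:8]=[CH:1][CH2:2][S:3][C:9](=[O:4])Sc1ccncc1`? S3 now bears the allyl chain through C2, and C8 is its terminal methylene carbon.

Electronic energies in the gas phase, barriers from the reactant at its lowest located minimum; both levels on geometries from B3LYP-D3(BJ)/def2-SVP. The barrier of this step: 24.4 kcal/mol at B3LYP-D3(BJ)/def2-SVP; 29.4 kcal/mol at ωB97M-V/def2-TZVP; the move, +5.0 kcal/mol. For that change the class's median is +5.1 kcal/mol over 201 steps computed alike; eight of ten lie between +4.1 kcal/mol and +5.8 kcal/mol; this step lies inside that span. For a next step computed alike expect the barrier at ωB97M-V/def2-TZVP within 1.0 kcal/mol of its barrier at B3LYP-D3(BJ)/def2-SVP plus the class's median: it held in eight of ten or more of these steps. Taken as it is, this step's barrier at B3LYP-D3(BJ)/def2-SVP misses the one at ωB97M-V/def2-TZVP by 5.0 kcal/mol; once the median is added the distance is 0.1 kcal/mol (the sum: 29.5 kcal/mol): within the allowance. This step does not belong to the 201 steps counted.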